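A: Start with what hangs on the atoms that react. In `O=[C:1](O)[CH2:6][CH2:9][O:4]O` C1 is the carbon of a carboxylic acid group, and it is joined to C6, a methylene. C6 is joined to C9, a second methylene, and C9 bears the hydroperoxide group through its inner oxygen, O4.

B: So C1 and O4 stand three bonds apart along the chain. What is the step?

A: The step as drawn is `O=[C:1](O)[CH2:6][CH2:9][O:4]O>>[CH2:9]=[CH2:6].O=[C:1](O)[O:4]O`. The right side holds ethylene and a second molecule in which C1 keeps its carbonyl oxygen and its hydroxyl group and carries O4 as well.

B: Which bonds have to change for that?

A: C1-O4 forms. C6-C1 breaks, and C9-O4 breaks. C9-C6 rises to a double bond. The reacting atoms C1, C6, C9 and O4 make up a ring of four atoms at the transition state.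

B: With no calculation at hand, what would one expect of the barrier?

A: The forecaster reasoned that trading two single bonds through so tight a ring would be costly. It argued that the orbitals would align poorly there. The forecaster thought that the leaving carbon-carbon bond would be strong and unactivated. It assumed that the two methylene carbons would offer no stabilisation of charge. The carbonyl at C1 should help only a little. The forecaster inferred one figure for the barrier from these grounds.

B: And the sequence of the bonds?

A: The forecaster reasoned that the peroxide oxygen would be nucleophilic and that C1 would be electrophilic. It concluded that C1-O4 would begin to form first and that C9-O4 would break later.

B: What shape of path would that give?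

A: The forecaster pictured two stages through one saddle point. It expected the transition state to be central, since bond making and bond breaking should be in balance.

B: Then let us follow the path itself. What are the terms?

A: What follows is electronic energy at B3LYP-D3(BJ)/def2-SVP in the gas phase wherever nothing else is named, with each barrier counted from the minimum at the reactant end of the path. The bond orders are of Wiberg's kind, in the IAO basis.

B: Where do the atoms of the ring stand at the near end of the stretch, with O4 still apart from C1?

A: At 1% of the stretch of the path in which the bonds change the electronic energy at B3LYP-D3(BJ)/def2-SVP in the gas phase is 16.1 kcal/mol above the minimum at the reactant end of the path, with C1-O4 at 2.18 Å (bond order 0.08), C6-C1 at 1.52 Å (0.95), C9-O4 at 1.45 Å (0.93).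

B: Next look at the same three bonds further along.

A: At 52% of that stretch the energy is 67.9 kcal/mol, with C1-O4 at 1.62 Å (bond order 0.59), C6-C1 at 1.79 Å (0.64), C9-O4 at 1.92 Å (0.49). The point at 52% of that stretch is not the path's end: its energy stands 49.4 kcal/mol above the minimum at the product end of the path. The calculation gives an 18.5 kcal/mol reaction energy in electronic energy between the minima at the two ends of the path at B3LYP-D3(BJ)/def2-SVP in the gas phase.

B: Where on that stretch does the transition state lie?

A: The transition state comes at 59% of the stretch of the path in which the bonds change. As for its position, the blind forecast that the transition state would be central does not hold: judged by how far the bond changes have come, the transition state is late.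

B: How high is that saddle point?

A: The saddle point presents a barrier of 70.4 kcal/mol in electronic energy above the minimum at the reactant end of the path at B3LYP-D3(BJ)/def2-SVP in the gas phase. Beside that stands a barrier of 71.5 kcal/mol in electronic energy above the minimum at the reactant end of the path at ωB97M-V/def2-TZVP//B3LYP-D3(BJ)/def2-SVP in the gas phase. The blind forecast of 62.0 kcal/mol for the barrier in electronic energy above the minimum at the reactant end of the path at B3LYP-D3(BJ)/def2-SVP in the gas phase came out 8.4 kcal/mol too low.

B: Do the bonds change one after the other?

A: C1-O4 reaches half of its change at 48% of the stretch of the path in which the bonds change, and C9-O4 reaches half of its change at 52% of that stretch. C6-C1 reaches half of its change at 58% of that stretch. C9-O4 and C1-O4 are about equally far along at the transition state. The blind forecast that C1-O4 would change before C9-O4 along the path does not hold: along the path C1-O4 and C9-O4 change together.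

B: And the shape of the whole path?

A: The forecast that the path would run in two stages does not hold: the path runs in one stage.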